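How high is the barrier of this step, and which of the several numbers quoted for it should I call the barrier?

One saddle point can carry several correct numbers, so let us take them one at a time, beginning with the molecules themselves. Here is the step as drawn: `C[S:2]CC1OCCO1.COC(=O)[CH2:9][Br:5]>>COC(=O)[CH2:9][S@@+:2](C)CC1OCCO1.[Br-:5]`. On the left, S2 carries a methyl group and a methylene group. That methylene group leads to a five-membered ring holding two oxygen atoms. The other partner has C9 as a methylene group between the bromine Br5 and the ester group.

The step drawn here, read from left to right, is a bimolecular alkylation of a sulfide by an alkyl halide to a sulfonium salt.

S2-C9 forms and C9-Br5 breaks in the same step. The left side is neutral, and the right side holds a cation and a bromide anion.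

What might one foresee from these structures alone? The forecaster reasoned that C9 is a primary carbon and that bromide is a good leaving group. The forecaster expected the ester group beside C9 to ease the attack. It thought the ring oxygens would weaken S2 as a nucleophile only slightly. The forecaster concluded that the barrier should lie somewhat under that of a simple alkyl bromide. For the balance of the step, the forecaster reasoned that solvation of the two ions should compensate for trading the stronger carbon-bromine bond for the sulfur-carbon bond. It expected the methylene group beside the ester to make the product a little less favourable than in a plain alkyl case. The forecaster concluded that the step should still end downhill.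

Now we need a convention before any number can mean something. For everything that comes next, barriers are counted from the separated molecules; unless something else is named they are given in electronic energy, in a conductor-like polarizable continuum model of acetonitrile, at ωB97M-V/def2-TZVP//B3LYP-D3(BJ)/ma-def2-SVP (with p functions on hydrogen); the geometries were optimised in that medium too.

The calculation gives a barrier in electronic energy above the separated molecules at ωB97M-V/def2-TZVP//B3LYP-D3(BJ)/ma-def2-SVP (with p functions on hydrogen) in a conductor-like polarizable continuum model of acetonitrile that comes to 16.2 kcal/mol.

The blind forecast of 17.0 kcal/mol for the barrier in electronic energy above the separated molecules at ωB97M-V/def2-TZVP//B3LYP-D3(BJ)/ma-def2-SVP (with p functions on hydrogen) in a conductor-like polarizable continuum model of acetonitrile came out 0.8 kcal/mol too high, which counts as a hit.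

Let us walk through the kinds of energy, one at a time. Zero-point energy comes first, and it brings a barrier in electronic energy with zero-point energy above the separated molecules at ωB97M-V/def2-TZVP//B3LYP-D3(BJ)/ma-def2-SVP (with p functions on hydrogen) in a conductor-like polarizable continuum model of acetonitrile that comes to 17.1 kcal/mol. Enthalpy is the next kind, with a barrier in enthalpy above the separated molecules at ωB97M-V/def2-TZVP//B3LYP-D3(BJ)/ma-def2-SVP (with p functions on hydrogen) in a conductor-like polarizable continuum model of acetonitrile that comes to 17.1 kcal/mol. Free energy comes after that, and here we meet a barrier in free energy (harmonic, 1 atm) above the separated molecules at ωB97M-V/def2-TZVP//B3LYP-D3(BJ)/ma-def2-SVP (with p functions on hydrogen) in a conductor-like polarizable continuum model of acetonitrile that comes to 30.2 kcal/mol. A second treatment of the low vibrational modes yields a barrier in free energy (low modes after Grimme, 1 atm) above the separated molecules at ωB97M-V/def2-TZVP//B3LYP-D3(BJ)/ma-def2-SVP (with p functions on hydrogen) in a conductor-like polarizable continuum model of acetonitrile that comes to 31.0 kcal/mol.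

One choice remains. The standard state says at which reference pressure or concentration each dissolved molecule is counted when its free energy is stated. Switching that reference gives a barrier in free energy (harmonic, 1 M) above the separated molecules at ωB97M-V/def2-TZVP//B3LYP-D3(BJ)/ma-def2-SVP (with p functions on hydrogen) in a conductor-like polarizable continuum model of acetonitrile that comes to 28.3 kcal/mol. The Grimme treatment of the low modes on that same reference comes to a barrier in free energy (low modes after Grimme, 1 M) above the separated molecules at ωB97M-V/def2-TZVP//B3LYP-D3(BJ)/ma-def2-SVP (with p functions on hydrogen) in a conductor-like polarizable continuum model of acetonitrile that comes to 29.1 kcal/mol.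

So far every barrier here began at the separated molecules. The count can also begin at the complex that the two partners form at the reactant end of the path. Counted from the complex of the two partners the barrier in electronic energy at B3LYP-D3(BJ)/ma-def2-SVP (with p functions on hydrogen) in a conductor-like polarizable continuum model of acetonitrile is 5.1 kcal/mol higher than counted from the separated molecules. Keep basis-set superposition in mind: with a double-zeta basis, partners that sit close use each other's basis functions, so the complex and the saddle point both come out a few kcal/mol too low relative to the separated molecules. Now for the height above the complex itself.

From that starting point we have a barrier in electronic energy above the complex of the two partners at ωB97M-V/def2-TZVP//B3LYP-D3(BJ)/ma-def2-SVP (with p functions on hydrogen) in a conductor-like polarizable continuum model of acetonitrile that comes to 19.7 kcal/mol. The free energy with the low modes after Grimme shows a barrier in free energy (low modes after Grimme, 1 atm) above the complex of the two partners at ωB97M-V/def2-TZVP//B3LYP-D3(BJ)/ma-def2-SVP (with p functions on hydrogen) in a conductor-like polarizable continuum model of acetonitrile that comes to 21.2 kcal/mol.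

Where, then, does the step lead?

The two minima give a reaction energy in electronic energy between the minima at the two ends of the path at ωB97M-V/def2-TZVP//B3LYP-D3(BJ)/ma-def2-SVP (with p functions on hydrogen) in a conductor-like polarizable continuum model of acetonitrile that comes to -6.5 kcal/mol.

The same minima also show a reaction energy in electronic energy between the minima at the two ends of the path at B3LYP-D3(BJ)/ma-def2-SVP (with p functions on hydrogen) in a conductor-like polarizable continuum model of acetonitrile that comes to -5.6 kcal/mol.

The separate molecules have a reaction energy in electronic energy between the separate, relaxed molecules of the two sides at ωB97M-V/def2-TZVP//B3LYP-D3(BJ)/ma-def2-SVP (with p functions on hydrogen) in a conductor-like polarizable continuum model of acetonitrile that comes to -5.4 kcal/mol.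

The blind forecast of -4.0 kcal/mol for the reaction energy in electronic energy between the separate, relaxed molecules of the two sides at ωB97M-V/def2-TZVP//B3LYP-D3(BJ)/ma-def2-SVP (with p functions on hydrogen) in a conductor-like polarizable continuum model of acetonitrile came out 1.4 kcal/mol too high, which counts as a hit.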